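`c12c(c(ccn1)Oc1cc3c(cc1)[c:2]([NH:6][C:5](=[O:1])[c:4]1[n:7]ccc([cH:8]1)Cl)nn3C)cc(OC)c(c2)OC`

The part that moves is the C5-N6 bond of the amide link in this molecule: `c12c(c(ccn1)Oc1cc3c(cc1)[c:2]([NH:6][C:5](=[O:1])[c:4]1[n:7]ccc([cH:8]1)Cl)nn3C)cc(OC)c(c2)OC`. C5 carries O1 and the pyridine carbon C4, whose ring also holds N7 and a chlorine. N6 carries H6 and C2, a carbon of a methylated indazole, and an ether oxygen ties that indazole to a dimethoxyquinoline. The step is a turn around the bond from carbon to nitrogen of an N-aryl amide. At the start H6 stands on the side of O1, and at the end C2 does. Energies and geometries come from the neural network potential OrbMol v2.

The forecaster, working from the drawing alone, read the start as the less favoured cis form of a secondary amide, with the bulky indazole carbon C2 beside the pyridine ring rather than beside O1. That crowding, it was reasoned, should twist either ring out of the amide plane and cost conjugation, and the start also lacked any contact between H6 and N7. The end looked like the normal trans amide, with H6 turned toward the pyridine to form a hydrogen-bonded contact with N7, the pyridine coplanar with the carbonyl, O1 clear of the N7 lone pair and the indazole lying flat. With nothing in the gas phase to screen these contacts, the forecaster placed the end well below the start, partly from the amide preference and mainly from the hydrogen bond and relieved strain. The barrier was judged to require breaking the conjugation between nitrogen and carbonyl, which seemed weaker than in a simple amide because the nitrogen shares its lone pair with the electron-poor indazole and the acyl group sits on an electron-poor ring; this second reason was mistaken, since pulling electrons from the carbonyl tends to strengthen that conjugation. From the strained start, only part of the cost of a full rotation remained to be paid. At the transition state, C5-N6 was pictured losing its partial double bond and stretching.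

Numbers mean gas-phase electronic energy, counted from the first minimum. The computation shows a 15.5 kcal/mol barrier. The barrier is that of one starting conformer. The guess for the barrier, 11.5 kcal/mol, turned out 4.0 kcal/mol too low. The step ends 2.6 kcal/mol below its start, leaving a return barrier of 18.1 kcal/mol. The guess of -8.5 kcal/mol for the end minus the start was 5.9 kcal/mol too low.

The geometry is traced at the same points, with the axis first. C5-N6 is 1.36 Å at the start, 1.44 Å in the transition structure and 1.36 Å at the end. The guess of 1.44 Å for the axis at the transition state met the computed value. At the transition state C5-O1 measures 1.20 Å; it is 1.22 Å at the start and 1.21 Å at the end. C5-C4 is 1.51 Å at all three points. The potential stands in for ωB97M-V/def2-TZVPD. The atoms around N6 come next, with H6 and C2 as its other neighbours besides C5. At the start the total of the bond angles around N6 is 360°, at the saddle point about 335°, at the end 360°. The dihedral angle O1-C5-N6-H6 is about 10° at the start, 63° at the transition state and about 180° at the end. The torsion O1-C5-N6-C2 runs from about -165° at the start to -61° at the saddle point and to about 0° at the end. At the saddle point H6 and C2 straddle the carbonyl plane and lean toward O1. The rings on either side of the axis take part. C2-N6 turns as well on the way. C5-C4 turns as well on the way. At the start the tilt about C5-C4, counted from flat, is about 35°, at the transition state about 10°, at the end about 5°. The pyridine ring holds N7, the partner of H6 in the final distance. The contact H6···N7 runs from 3.8 Å through 3.5 Å at the transition state to 2.2 Å. Only one of the two paths over the top was followed.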